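At the reacting atoms of `C1[CH:8]=[CH:2][CH:9]=[CH:4]1.CC[CH:7]=[S:5]>>CC[C@H:7]1[C@H:8]2C[C@H:4]([CH:9]=[CH:2]2)[S:5]1`, an ethyl group and a hydrogen sit on C7, S5 is the double-bond partner of C7, and C8 and C4 each carry a hydrogen and stand next to the ring's methylene carbon.

As drawn, from left to right, this step is a hetero-Diels-Alder reaction of a diene with a thiocarbonyl compound.

What are the molecules? On the left stand cyclopentadiene, a five-membered carbon ring with the double bonds C8-C2 and C9-C4, and propanethial, whose double bond is C7-S5. On the right stands one bicyclic molecule, `CC[C@@H]1S[C@H]2C=C[C@@H]1C2`.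

Which bonds are new? C8-C7 forms between a diene end and the thiocarbonyl carbon, and C4-S5 forms between the other diene end and sulfur.

What becomes of the double bonds? C7-S5, C8-C2 and C9-C4 each drop to a single bond. C2-C9 rises to a double bond.

What ring results? C7, C8, C2, C9, C4 and S5 make up a six-membered ring, and the methylene carbon bridges C8 and C4.

One set of geometries, optimised at B3LYP-D3(BJ)/def2-SVP, serves both levels; electronic energies in the gas phase are used throughout; by reaction energy is meant the difference between the separate, relaxed molecules of the two sides.

From B3LYP/def2-SVP to B3LYP-D3(BJ)/def2-SVP this step's reaction energy goes from -21.3 kcal/mol to -30.4 kcal/mol; the shift is -9.1 kcal/mol.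

Within the class, over 160 counted steps, the shift has a median of -11.5 kcal/mol, eight of ten from -14.2 kcal/mol to -7.9 kcal/mol; among those counted, this step lies inside that span.

As to a further step of the class, take 11.5 kcal/mol off its reaction energy at B3LYP/def2-SVP to estimate the one at B3LYP-D3(BJ)/def2-SVP, give or take 3.6 kcal/mol, as far as that span reaches from the median; it is the shift's spread that the margin measures: how near either level comes to the true value is another matter.

Worked on this step, -21.3 kcal/mol less 11.5 kcal/mol makes -32.8 kcal/mol; the value computed at B3LYP-D3(BJ)/def2-SVP is -30.4 kcal/mol, 2.4 kcal/mol away, inside the margin; the rule aside, 9.1 kcal/mol separates the value at B3LYP/def2-SVP from the value at B3LYP-D3(BJ)/def2-SVP.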